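`CC[C:2]#[N+:3][O-:6].C[C:1]1=[CH:8]CCC1=O`

Two bonds have to be made in this reaction, C2-C8 and O6-C1, and none has to be broken outright; C8-C1 drops to a single bond, and C2-N3, a triple bond as drawn, is a double bond in the product. Written in full, the reaction is `CC[C:2]#[N+:3][O-:6].C[C:1]1=[CH:8]CCC1=O>>CC[C:2]1=[N:3][O:6][C@@:1]2(C)C(=O)CC[C@@H:8]12`.

One reactant is propanenitrile oxide, `CC[C:2]#[N+:3][O-:6]`, a chain of three heavy atoms, C2, N3 and O6, with the formal positive charge on N3 and the formal negative charge on O6. Its one substituent is an ethyl group, and that group stands on C2. The other reactant, `C[C:1]1=[CH:8]CCC1=O`, is a five-membered ring ketone with one carbon-carbon double bond in the ring, running between C1 and C8. C1 carries a methyl group and is joined directly to the carbonyl carbon. C8 carries one hydrogen and is joined to a ring methylene group. A second methylene group links that first one to the carbonyl carbon and closes the ring.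

At the transition state the reacting atoms form a ring of five atoms. The product, `CC[C:2]1=[N:3][O:6][C@@:1]2(C)C(=O)CC[C@@H:8]12`, is a fused bicycle: a new five-membered isoxazoline ring made up of C2, N3, O6, C1 and C8 shares one edge with the original carbocycle, which is now saturated apart from its ketone. The ethyl group stays on C2, now a ring atom. N3 carries no substituent and no formal charge. C1 keeps its methyl group and its link to the carbonyl carbon, and it is now a quaternary centre bearing oxygen. C8 keeps its hydrogen and its methylene neighbour. C1 and C8 are both stereocentres in the product as drawn.

As drawn, this reaction is a 1,3-dipolar cycloaddition of a nitrile oxide to an alkene; a card of that class is counted over 34 such reactions that we have computed ourselves, each with a path that joins its two ends; all of them pair a nitrile oxide with a cyclic enone, come from parent structures in which the group on the nitrile oxide's carbon and the group on the double-bond carbon beside the carbonyl carbon of the cyclopentenone are varied, and have 10 to 12 non-hydrogen atoms in all. A barrier counts from the separated molecules; all energies are electronic, at ωB97M-V/def2-TZVP//B3LYP-D3(BJ)/def2-SVP in the gas phase. Eight of ten barriers of the card lie between 8.8 kcal/mol and 15.0 kcal/mol; the median is 12.2 kcal/mol. The card's test on itself: each member is left out in turn and given the median of the others; the mean absolute error is 2.3 kcal/mol, and 41% of the estimates lie within two kcal/mol. Made without this reaction, the estimate is 12.0 kcal/mol. The barrier from the calculation itself is 14.2 kcal/mol. That lies inside the span of the card's middle eight tenths. The estimate missed by 2.2 kcal/mol, too low; that is about as large as the card's mean error of 2.3 kcal/mol. At the saddle point, for C2-C8 the card's middle eight tenths run from 2.11 Å to 2.26 Å, the card's estimate is 2.21 Å, the calculated length 2.13 Å; for O6-C1 the card's middle eight tenths run from 2.16 Å to 2.56 Å, the card's estimate is 2.30 Å, the calculated length 2.42 Å. By how far its bonds have changed, this is an early transition state.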